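Which bonds have to be made and broken in `O=[C:2]1CN[CH2:4]1.[CH2:8]=[CH2:1]>>O=[C:2]1CN[CH2:4][CH2:8][CH2:1]1`, and what barrier does this step have? What is called its class here: steps of two public data sets, computed anew, whose bonds form, break and change in order between the same elements and in the same pattern as this one's. C4-C8 and C1-C2 have to be made, and C4-C2 has to be broken. One reactant, `O=[C:2]1CN[CH2:4]1`, is a ketone whose ring holds four atoms: the carbonyl carbon C2, the methylene carbon C4, the nitrogen, and a further methylene carbon that has no label. C2 carries the carbonyl oxygen and is bonded to C4 and to the unlabelled methylene carbon. C4 carries two hydrogens and is bonded to C2 and to the nitrogen, which bears one hydrogen and links C4 to the unlabelled methylene carbon. The other reactant, `[CH2:8]=[CH2:1]`, is ethene: C8 and C1 are joined by a double bond, and each carries two hydrogens and no further substituent. The bond that is lost, C4-C2, is one of the two carbon-carbon bonds of the ring that meet at C2. C8 attaches to C4, the ring carbon bonded to nitrogen, and C1 attaches to C2, the carbonyl carbon. C1-C8 drops to a single bond. At the saddle point the reacting atoms C4, C8, C1 and C2 form a ring of four atoms. The two carbons of ethene enter the ring between C4 and C2. The product `O=[C:2]1[CH2:1][CH2:8][CH2:4]NC1` is a ketone with a six-membered ring: C2 now bears C1 in place of C4, and C4 now bears C8 beside the nitrogen. Gas phase, electronic energies, barriers from the separated molecules; the geometries come from B3LYP-D3(BJ)/def2-SVP. This step's barrier is 54.8 kcal/mol at M06-2X/def2-TZVP and 56.9 kcal/mol at ωB97M-V/def2-TZVP: it moves by +2.1 kcal/mol. In its class, 189 steps computed alike, the same change comes to +0.1 kcal/mol in the median and to between -1.0 kcal/mol and +1.5 kcal/mol in eight of ten: this step lies over the upper end of that span. The class's median move, +0.1 kcal/mol, is small: what counts on a next step of this class computed alike is the allowance: the barrier at M06-2X/def2-TZVP with the median added came within 1.4 kcal/mol of the barrier at ωB97M-V/def2-TZVP in eight of ten or more of these steps. For this step the sum did not come within the allowance: 54.9 kcal/mol, 2.0 kcal/mol from its barrier at ωB97M-V/def2-TZVP; taken as it is, the barrier at M06-2X/def2-TZVP misses that at ωB97M-V/def2-TZVP by 2.1 kcal/mol; this step is one of the 189 steps counted.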